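`C/[N:7]=[N+:1](\C)[N-:2]c1cccc(F)c1.C[C:3]#[CH:6]`

The ring in which the bonds change has five atoms, N7, N1, N2, C6 and C3, and the reaction as drawn is `C/[N:7]=[N+:1](\C)[N-:2]c1cccc(F)c1.C[C:3]#[CH:6]>>C[N:7]1[N:1](C)[N:2](c2cccc(F)c2)[CH:6]=[C:3]1C`. One molecule is a chain of three nitrogens, neutral overall, with a positive charge on the middle atom N1 and a negative charge on the end atom N2. N7 carries a methyl group and is double-bonded to N1, which carries a methyl group of its own. N2 carries a benzene ring with a fluorine meta to the nitrogen. The other molecule is propyne: C3 and C6 are the two carbons of the triple bond, C3 with a methyl group and C6 with a hydrogen. The two ends of the nitrogen chain add across the two ends of the triple bond. On one side the N7-C3 bond forms, and on the other the N2-C6 bond forms. N7-N1 drops to a single bond, and C3-C6 goes from a triple bond to a double bond. The product is a neutral ring of five atoms, with three nitrogens in a row and a new carbon-carbon double bond, and the charges on N1 and N2 are gone.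

A card (the numbers of one class's reactions, counted together) of this reaction's class rests on 46 reactions that we have computed ourselves; each is, as drawn, a 1,3-dipolar cycloaddition of an azimine to an alkyne; all of them pair an azimine that bears methyl groups on its middle nitrogen and one end nitrogen and a group on the other, with a terminal alkyne; where a reaction has more than one path, the card counts the one that bonds the substituted carbon of the alkyne to the methyl-bearing end nitrogen of the dipole; their size: 15 to 19 non-hydrogen atoms in all. The level is ωB97M-V/def2-TZVP//B3LYP-D3(BJ)/def2-SVP in the gas phase, the energies are electronic, and a barrier counts from the separated molecules. 13.3 kcal/mol is the card's median barrier, and 10.8 kcal/mol to 17.9 kcal/mol holds eight of ten of its barriers. With each member left out in turn, the median of the others misses its barrier by 2.4 kcal/mol on the mean and comes within two kcal/mol for 48% of them. Left out in its turn, this reaction is given 13.3 kcal/mol. This reaction's calculated barrier is 17.8 kcal/mol. Held against the range that eight in ten of the card's barriers fill, this barrier lies at its upper edge, within 0.1 kcal/mol of that end. By 4.5 kcal/mol the estimate is too low: a miss larger than the card's mean error, 2.4 kcal/mol. At the saddle point, N7-C3: between 2.08 Å and 2.27 Å in eight of ten of the card's reactions, 2.14 Å by the card's estimate, 2.12 Å in the calculation; N2-C6: between 2.05 Å and 2.25 Å in eight of ten of the card's reactions, 2.16 Å by the card's estimate, 2.16 Å in the calculation. The estimate has the two forming bonds equally long to within 0.03 Å; in the calculation N2-C6 is the longer.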